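Let us start at the board with what the drawing gives us. The nitrone `[CH2:2]=[N+:8]([O-:9])CC` brings C2, N8 and O9, with an ethyl group on N8 and a bare methylene end at C2. The alkyne `[CH:6]#[C:3]Cc1ccccn1` has C6 at its terminus and C3 inside. Here is the reaction as drawn: `CC[N+:8](=[CH2:2])[O-:9].c1ccc(C[C:3]#[CH:6])nc1>>CC[N:8]1[CH2:2][CH:6]=[C:3](Cc2ccccn2)[O:9]1`. C2-C6 forms and O9-C3 forms, and a ring of five atoms closes.

Now the change. C3 carries a methylene in both members. In the 2-pyridyl member, that methylene holds a pyridine ring through the ring carbon next to nitrogen. In the other member, the alkyne is `[CH:6]#[C:3]CCC(=O)OC`, and the methylene holds the (methoxycarbonyl)methyl group, a second methylene with the ester on it. The changed group stands on no reacting atom, one carbon away from C3.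

The forecaster reasoned that the saturated carbon would shut out conjugation with the triple bond. It expected the pyridine ring to pull slightly harder on the alkyne than the distant ester. The forecaster pictured the ring folding back toward the nitrone fragment in the transition structure. It thought the longer, floppier ester chain would gain less from such contact. The forecaster concluded that the 2-pyridyl member would have the lower barrier, and it guessed a size for the gap.

The level is ωB97M-V/def2-TZVP//B3LYP-D3(BJ)/def2-SVP in the gas phase, the energies are given in electronic energy and a barrier is counted from the separated molecules, unless something else is named. On the direction of the gap, the blind forecast that the 2-pyridyl member would have the lower barrier does not hold: the barrier in electronic energy above the separated molecules at ωB97M-V/def2-TZVP//B3LYP-D3(BJ)/def2-SVP in the gas phase for the 2-pyridyl member, 13.2 kcal/mol, is higher than that for the (methoxycarbonyl)methyl member, 10.0 kcal/mol. The blind forecast of 1.2 kcal/mol for the gap by which the 2-pyridyl member would lie below the other, both barriers taken in electronic energy above the separated molecules at ωB97M-V/def2-TZVP//B3LYP-D3(BJ)/def2-SVP in the gas phase, came out 4.4 kcal/mol too large. The barrier in electronic energy above the separated molecules at ωB97M-V/def2-TZVP//B3LYP-D3(BJ)/def2-SVP in the gas phase of the 2-pyridyl member lies 3.2 kcal/mol above that of the (methoxycarbonyl)methyl member.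

Let us look at each transition state. The bond orders are of Wiberg's kind, in the IAO basis and the charges are IAO charges, at B3LYP-D3(BJ)/def2-SVP. The changed group stands near C3. The next bond we ask about is O9-C3, then C2-C6, and then the charges on the atoms that join. The two members are about the same in the C2-C6 distance, the O9-C3 distance, the charge on C2, the charge on O9, the charge on C6 and the charge on C3, all at the transition state. The transition state is early in both members.

We turn to where the step ends, the ring `CCN1CC=C(Cc2ccccn2)O1` and its counterpart `CCN1CC=C(CCC(=O)OC)O1`. The reaction energy in electronic energy between the separate, relaxed molecules of the two sides at ωB97M-V/def2-TZVP//B3LYP-D3(BJ)/def2-SVP in the gas phase for the (methoxycarbonyl)methyl member, -52.7 kcal/mol, is lower than that for the 2-pyridyl member, -51.6 kcal/mol.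

One more comparison goes on the board. The barrier in electronic energy above the separated molecules at B3LYP-D3(BJ)/def2-SVP in the gas phase for the 2-pyridyl member, 7.0 kcal/mol, is higher than that for the (methoxycarbonyl)methyl member, 2.9 kcal/mol.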